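How high is the barrier of this step, and what does the word barrier stand for here?

Start with what sits where in `CO[C:3]1=[CH:7]C[CH:4]=[CH:6]1.C1COC([CH:1]=[O:8])O1>>CO[C:3]1=[CH:6][C@@H:4]2C[C@H:7]1[O:8][C@@H:1]2C1OCCO1`. C3 carries the methoxy group and lies in a five-membered ring, where C7 and C4 are both joined to the ring's methylene carbon. C1 is the aldehyde carbon: it is double-bonded to O8 and carries a second five-membered ring. The step drawn here, read from left to right, is a hetero-Diels-Alder reaction of a diene with a heterodienophile. C4-C1 and C7-O8 form, C6-C3 rises to a double bond, and C3-C7, C4-C6 and C1-O8 drop to single bonds. The calculated transition state is endo, and its reacting atoms form a ring of six atoms.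

The forecaster reasoned that the aldehyde would be a rather ordinary partner. The forecaster expected the strong carbonyl double bond to put the saddle point noticeably above that of an all-carbon cycloaddition. The forecaster expected the reaction to run downhill, though less so than an all-carbon cycloaddition. It reasoned that trading a carbonyl double bond and a carbon-carbon double bond for one carbon-carbon and one carbon-oxygen single bond would give a smaller net gain.

Now for the numbers: the level is ωB97M-V/def2-TZVP//B3LYP-D3(BJ)/def2-SVP in the gas phase, the energies are given in electronic energy and a barrier is counted from the separated molecules, unless something else is named. The calculation finds a 15.7 kcal/mol barrier at ωB97M-V/def2-TZVP//B3LYP-D3(BJ)/def2-SVP in the gas phase, in electronic energy, above the separated molecules. As to the height itself, the blind forecast of 22.0 kcal/mol for the barrier in electronic energy above the separated molecules at ωB97M-V/def2-TZVP//B3LYP-D3(BJ)/def2-SVP in the gas phase was 6.3 kcal/mol too high.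

The same saddle point can be quoted in other kinds of energy. The first correction gives an 18.0 kcal/mol barrier at ωB97M-V/def2-TZVP//B3LYP-D3(BJ)/def2-SVP in the gas phase, in electronic energy with zero-point energy, above the separated molecules. After that stands a 17.1 kcal/mol barrier at ωB97M-V/def2-TZVP//B3LYP-D3(BJ)/def2-SVP in the gas phase, in enthalpy, above the separated molecules. Next comes a 32.1 kcal/mol barrier at ωB97M-V/def2-TZVP//B3LYP-D3(BJ)/def2-SVP in the gas phase, in free energy (harmonic, 1 atm), above the separated molecules. The treatment of low modes after Grimme places each vibration's entropy between that of a harmonic oscillator and that of a free rotor, the softer the vibration the closer to the rotor, while zero-point energy and enthalpy stay harmonic. With this treatment the step shows a 32.4 kcal/mol barrier at ωB97M-V/def2-TZVP//B3LYP-D3(BJ)/def2-SVP in the gas phase, in free energy (low modes after Grimme, 1 atm), above the separated molecules. A change of standard state brings a 30.2 kcal/mol barrier at ωB97M-V/def2-TZVP//B3LYP-D3(BJ)/def2-SVP in the gas phase, in free energy (harmonic, 1 M), above the separated molecules.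

Now keep the geometries and change the method. On the geometries optimised at B3LYP-D3(BJ)/def2-SVP, the saddle point's and those of the minima on both sides, the barrier in electronic energy above the separated molecules in the gas phase comes to 9.8 kcal/mol at B3LYP-D3(BJ)/def2-SVP, 15.5 kcal/mol at B3LYP-D3(BJ)/def2-TZVP, 11.7 kcal/mol at M06-2X/6-31G(d), 13.1 kcal/mol at ωB97X-D/def2-SVP and 15.7 kcal/mol at ωB97M-V/def2-TZVP.

The medium comes last. Going from the gas phase to a conductor-like polarizable continuum model of acetonitrile at B3LYP-D3(BJ)/def2-SVP, in electronic energy, raises the barrier, counted from the separated molecules, by 1.4 kcal/mol.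

Where does the step lead? The path ends on a -13.7 kcal/mol reaction energy at ωB97M-V/def2-TZVP//B3LYP-D3(BJ)/def2-SVP in the gas phase, in electronic energy, between the minima at the two ends of the path. The other count is a -16.9 kcal/mol reaction energy at ωB97M-V/def2-TZVP//B3LYP-D3(BJ)/def2-SVP in the gas phase, in electronic energy, between the separate, relaxed molecules of the two sides. The blind forecast of -13.0 kcal/mol for the reaction energy in electronic energy between the separate, relaxed molecules of the two sides at ωB97M-V/def2-TZVP//B3LYP-D3(BJ)/def2-SVP in the gas phase was 3.9 kcal/mol too high.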